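What has to happen to the atoms in `C[N-:5][N+:9]#[C:8]c1ccccc1.CO[C:7]#[CH:4]>>CO[c:7]1[c:8](-c2ccccc2)[n:9][n:5](C)[cH:4]1`, and how high is the barrier of this step?

The bonds to make are C8-C7 and N5-C4. As drawn, from left to right, this step is a 1,3-dipolar cycloaddition of a nitrile imine to an alkyne. In the nitrile imine `C[N-:5][N+:9]#[C:8]c1ccccc1`, a chain of three atoms runs N5, N9, C8. N5 bears a methyl group and the negative formal charge, N9 bears the positive formal charge and is joined to C8 by a triple bond, and C8 bears a phenyl ring. In the alkyne `[CH:4]#[C:7]OC`, C7 bears a methoxy group through its oxygen, C4 bears a hydrogen, and a triple bond joins the two. C8 of the one partner meets C7 of the other, and N5 meets C4. The new bonds close a pyrazole ring of five atoms, `CO[c:7]1[cH:4][n:5](C)[n:9][c:8]1-c1ccccc1`, in which the triple bonds C8-N9 and C7-C4 are now drawn as ring bonds, and N5 and N9 carry no formal charge. In that ring C8 bears the phenyl ring, C7 the methoxy group, C4 its hydrogen and N5 its methyl group, while N9 has no substituent.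

Both barriers are electronic energies in the gas phase, counted from the complex of the two partners, on geometries from B3LYP-D3(BJ)/def2-SVP. 9.9 kcal/mol at B3LYP/def2-SVP, 10.9 kcal/mol at B3LYP-D3(BJ)/def2-SVP: this step's barrier moves by +1.0 kcal/mol between the two. Over 121 steps of the class, computed alike, that change has a median of -1.9 kcal/mol; its middle eight tenths run from -2.8 kcal/mol to 0.0 kcal/mol: this step lies over the upper end of that span. What carries over to a next step computed alike is the barrier at B3LYP/def2-SVP plus the class's median, with an allowance of 1.9 kcal/mol, as an estimate of the barrier at B3LYP-D3(BJ)/def2-SVP: the sum lay that near in eight of ten or more of the steps counted. Taken as it is, this step's barrier at B3LYP/def2-SVP misses the one at B3LYP-D3(BJ)/def2-SVP by 1.0 kcal/mol; adding the median gives 8.0 kcal/mol and leaves 2.9 kcal/mol: outside the allowance; here the barrier at B3LYP/def2-SVP taken as it is lies nearer than the sum. The 121 steps counted include this step.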